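The diene `[CH2:3]=[CH:5]/[CH:4]=[CH:1]/Cl` carries a chlorine atom on C1, one terminus of its four-carbon chain, while the other terminus, C3, is an unsubstituted methylene end. The partner `O=C1[CH:6]=[CH:7]C(=O)C(F)=C1` is a six-membered ring with two carbonyl groups and two carbon-carbon double bonds. One of these double bonds bears a fluorine atom; the other, C6-C7, bears only hydrogen, and each of its carbons sits next to a carbonyl group. The carbonyl carbon next to C7 is also the neighbour of the fluorinated carbon. In the labelled form the step is `Cl/[CH:1]=[CH:4]/[CH:5]=[CH2:3].O=C1C=C(F)C(=O)[CH:7]=[CH:6]1>>O=C1C=C(F)C(=O)[C@H:7]2[C@H:1](Cl)[CH:4]=[CH:5][CH2:3][C@@H:6]12`.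

Two bonds form, C3-C6 and C1-C7. In the drawn structures C3-C5 drops to a single bond, C4-C1 drops to a single bond, and C6-C7 drops to a single bond, while C5-C4 rises to a double bond. The chlorinated carbon C1 thus ends up bonded to C7. At the saddle point the reacting atoms form a ring of six atoms, and its shape is exo. The product `O=C1C(F)=CC(=O)[C@@H]2CC=C[C@@H](Cl)[C@H]12` keeps the fluorinated double bond untouched.

How high is the barrier of this step, and how does the number depend on the level at which it is evaluated? A convention is needed at this point: barriers are counted from the separated molecules; unless something else is named they are given in electronic energy, in the gas phase, at B3LYP-D3(BJ)/def2-SVP. The geometries of the saddle point and of the minima on both sides were optimised at that level, and every other level is a single point on those geometries.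

For the geometry's own level the calculation finds a 9.7 kcal/mol barrier in electronic energy above the separated molecules at B3LYP-D3(BJ)/def2-SVP in the gas phase. The accompanying energy balance is a reaction energy of -43.7 kcal/mol in electronic energy between the separate, relaxed molecules of the two sides at B3LYP-D3(BJ)/def2-SVP in the gas phase.

Next in order of name is B3LYP/6-31G(d), which yields a 21.6 kcal/mol barrier in electronic energy above the separated molecules at B3LYP/6-31G(d)//B3LYP-D3(BJ)/def2-SVP in the gas phase. As for the shift, going from B3LYP-D3(BJ)/def2-SVP to B3LYP/6-31G(d)//B3LYP-D3(BJ)/def2-SVP, in electronic energy in the gas phase, raises the barrier, counted from the separated molecules, by 11.9 kcal/mol. The same single points give a reaction energy of -32.2 kcal/mol in electronic energy between the separate, relaxed molecules of the two sides at B3LYP/6-31G(d)//B3LYP-D3(BJ)/def2-SVP in the gas phase.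

What do PBE0-D3(BJ)/def2-SVP and PBE0-D3(BJ)/def2-TZVP return? For the former of the two, the computed value is a 7.7 kcal/mol barrier in electronic energy above the separated molecules at PBE0-D3(BJ)/def2-SVP//B3LYP-D3(BJ)/def2-SVP in the gas phase. Going from B3LYP-D3(BJ)/def2-SVP to PBE0-D3(BJ)/def2-SVP//B3LYP-D3(BJ)/def2-SVP, in electronic energy in the gas phase, lowers the barrier, counted from the separated molecules, by 2.0 kcal/mol. For the latter of these levels, going from B3LYP-D3(BJ)/def2-SVP to PBE0-D3(BJ)/def2-TZVP//B3LYP-D3(BJ)/def2-SVP, in electronic energy in the gas phase, raises the barrier, counted from the separated molecules, by 1.1 kcal/mol.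

The remaining level of the set has a 13.6 kcal/mol barrier in electronic energy above the separated molecules at M06-2X/6-311+G(d,p)//B3LYP-D3(BJ)/def2-SVP in the gas phase. Going from B3LYP-D3(BJ)/def2-SVP to M06-2X/6-311+G(d,p)//B3LYP-D3(BJ)/def2-SVP, in electronic energy in the gas phase, raises the barrier, counted from the separated molecules, by 3.9 kcal/mol.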